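On seeing the four-membered ring of `N[C@H:9]1[NH:4][C:2](=O)[C@H:8]1N`, the forecaster thought of a ring that would fall apart in one event into two fragments. The drawn structures give the frame. C2 carries the carbonyl oxygen and is bonded to N4 and C8. C9 is bonded to N4 and C8. C8 and C9 each carry an amino group. On the way to `N/[CH:9]=[CH:8]\N` and `O=[C:2]=[NH:4]`, C8-C2 breaks and C9-N4 breaks, while C9-C8 rises to a double bond and N4-C2 rises to a double bond. The reacting atoms form a ring of four atoms at the saddle point.

The forecaster reasoned that an evenly shared cleavage of both ring bonds would be electronically unfavourable, so it expected one bond to be much more stretched than the other. It reasoned that stretching C9-N4 would place positive charge on C9, where the amino nitrogen could share it, while the negative charge on N4 could spread into the neighbouring carbonyl group. Cleavage of C8-C2 was thought to be the worse alternative, since it would put negative charge on C8 beside an amino group and positive charge on C2. The forecaster therefore expected C9-N4 to be the long contact at the transition state and C8-C2 to be stretched to a smaller degree. On the energy, the forecaster argued that the opening of the small ring and the support from the amino groups should help, but that two single bonds would still be traded for pi bonds. It also assumed that the leading bond would have to be largely severed before the other gave way, so it expected a transition state that would look like the products.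

The geometry comes next. In the ring the calculation gives C8-C2 measuring 1.55 Å at the reactant end of the path and C9-N4 measuring 1.49 Å. At the saddle point it gives C8-C2 at 1.62 Å and C9-N4 at 2.55 Å at the transition state, with a single imaginary frequency of 153i cm-1. Within that mode, C9-N4 makes up 89% of the stretching of the two breaking bonds in the imaginary mode.

How far has each bond changed electronically? For this question, bond orders are Wiberg bond orders in the IAO basis and charges are IAO charges, at B3LYP-D3(BJ)/def2-SVP. By this count the bond order of C9-N4 at the transition state, 0.12, is smaller than that of C8-C2, 0.76. Expressed as progress, C9-N4 stands at 87% of its change in bond order at the transition state, and C8-C2 stands at 16% of its change in bond order. The calculation also gives a synchronicity of 0.30 at the transition state. The two bonds that gain order show a bond order of 1.08 for C9-C8 at the transition state and a bond order of 1.49 for N4-C2. The charges address the polar picture. For N4 the calculation gives a charge of -0.37 e on N4 at the reactant end of the path and a charge of -0.66 e on N4 at the transition state. For C9 it gives a charge of 0.10 e on C9 at the reactant end of the path and a charge of 0.13 e on C9 at the transition state.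

The energies need a convention: barriers are counted from the minimum at the reactant end of the path; unless something else is named they are given in electronic energy, in the gas phase, at M06-2X/def2-TZVP//B3LYP-D3(BJ)/def2-SVP. The calculation gives a barrier of 29.2 kcal/mol in electronic energy above the minimum at the reactant end of the path at M06-2X/def2-TZVP//B3LYP-D3(BJ)/def2-SVP in the gas phase. For the step as a whole it gives a reaction energy of 0.5 kcal/mol in electronic energy between the minima at the two ends of the path at M06-2X/def2-TZVP//B3LYP-D3(BJ)/def2-SVP in the gas phase.

The verdicts can now be taken item by item. On the carbon-carbon contact, the blind forecast of 1.95 Å for C8-C2 at the transition state came out 0.33 Å too long. On the carbon-nitrogen contact, the forecast of 2.25 Å for C9-N4 came out 0.30 Å too short. On the height of the saddle point, the blind forecast of 38.0 kcal/mol for the barrier in electronic energy above the minimum at the reactant end of the path at M06-2X/def2-TZVP//B3LYP-D3(BJ)/def2-SVP in the gas phase came out 8.8 kcal/mol too high. On its place along the path, where on average the two breaking bonds stand at 51% of their change in bond order at the transition state, the blind forecast that the transition state would be late does not hold: the transition state is central.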